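The reactant `N#C[C@H]1[CH2:6][NH:8]1` is a three-membered ring of two carbons and one nitrogen. One ring carbon carries the cyano group. The other ring carbon is C6, a methylene position, and it carries H6. The ring nitrogen N8 carries one hydrogen of its own and is bonded directly to C6. The cyano group therefore sits on the neighbour of C6 and not on C6 itself.

What has to happen? In the labelled reaction `N#C[C@@H]1[NH:8][CH2:6]1>>N#C[C@@H]1[NH2+:8][CH-:6]1` C6-H6 breaks and N8-H6 forms. The hydrogen moves from one ring atom to the adjacent one, so the reacting atoms H6, C6 and N8 make up a ring of three atoms at the transition state. The product `N#C[C@H]1[CH-:6][NH2+:8]1` is drawn with a positive formal charge on N8 and a negative formal charge on C6, side by side in the intact ring.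

What would one expect from these structures alone? The forecaster reasoned that the negative charge growing on C6 would find no group able to steady it, since the cyano group was thought to reach it only weakly through the ring. It reasoned that a charge-separated product without any surrounding medium should lie well above the neutral ring, so the transition state was expected to come late. The forecaster pictured one hydrogen migration through one transition state, and it expected no intermediate on the way. The forecaster thought that C6-H6 would have to stretch considerably while H6 was still too distant from N8 to bind, so that the carbon-hydrogen bond would change ahead of the nitrogen-hydrogen bond. On all these grounds a very high barrier was expected.

Before any number, the conventions: the level is B3LYP-D3(BJ)/def2-SVP in the gas phase and the energies are given in electronic energy, unless something else is named; a barrier is counted from the minimum at the reactant end of the path. Likewise, bond orders are Wiberg bond orders in the IAO basis.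

Where do the atoms stand on the reactant side of the path? The thing to look at is the distance of H6 from each of its two partners, and the calculation gives that at 20% of the stretch of the path in which the bonds change the electronic energy at B3LYP-D3(BJ)/def2-SVP in the gas phase is 58.0 kcal/mol above the minimum at the reactant end of the path, with N8-H6 at 1.47 Å (bond order 0.15), C6-H6 at 1.16 Å (0.77).

How high is the top? The calculation gives a barrier of 70.4 kcal/mol in electronic energy above the minimum at the reactant end of the path at B3LYP-D3(BJ)/def2-SVP in the gas phase. Beside it stands a barrier of 69.4 kcal/mol in electronic energy above the minimum at the reactant end of the path at ωB97M-V/def2-TZVP//B3LYP-D3(BJ)/def2-SVP in the gas phase. On the height, the blind forecast of 70.0 kcal/mol for the barrier in electronic energy above the minimum at the reactant end of the path at B3LYP-D3(BJ)/def2-SVP in the gas phase came out 0.4 kcal/mol too low, which counts as a hit.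

Where on the path does that top lie? According to the calculation, the transition state comes at 53% of the stretch of the path in which the bonds change. On its position, the blind forecast that the transition state would be late holds: judged by how far the bond changes have come, the transition state is late.

What is left of the old bond near the product end? Here the eye goes to H6 again, and to the energy that remains, and the calculation finds that at 96% of the stretch of the path in which the bonds change the electronic energy at B3LYP-D3(BJ)/def2-SVP in the gas phase is 65.5 kcal/mol above the minimum at the reactant end of the path, with N8-H6 at 1.04 Å (bond order 0.83), C6-H6 at 1.86 Å (0.06).

Does the path show anything besides this single passage? On its shape, the blind forecast that the path would run in one stage holds: the path runs in one stage.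

Which of the two bonds moves ahead of the other? The calculation gives that C6-H6 reaches half of its change at 45% of the stretch of the path in which the bonds change, and that N8-H6 reaches half of its change at 46% of that stretch. On the sequence, the blind forecast that C6-H6 would change before N8-H6 along the path stays open: the calculation does not settle it.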